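The ring of atoms in which the bonds change is marked by the labels of the reaction as drawn: `CC(=O)[N-:2]/[N+:4](C)=[N:7]/C.COC(=O)[CH:8]=[CH2:6]>>COC(=O)[C@H:8]1[N:2](C(C)=O)[N:4](C)[N:7](C)[CH2:6]1`. The step drawn here, read from left to right, is a 1,3-dipolar cycloaddition of an azimine to an alkene. At the saddle point five atoms make up this ring: N2, N4 and N7 of the azimine, C6 and C8 of the alkene; the transition state is exo, with the ester carbonyl group s-trans to the C6-C8 double bond. The azimine `C/[N:7]=[N+:4](\C)[N-:2]C(C)=O` is a chain of three nitrogen atoms. Its end atom N2 carries the formal negative charge and an acetyl group, its central atom N4 carries the formal positive charge and a methyl group, and its other end atom N7 carries a methyl group and is joined to N4 by a double bond as drawn. The alkene `[CH2:6]=[CH:8]C(=O)OC` is methyl acrylate: C8 bears one hydrogen and the methyl ester group, and C6 is a methylene end with two hydrogens. Each end of the azimine meets one end of the alkene. N7, the nitrogen with the methyl group, meets the methylene end: the bond N7-C6 forms. N2, the nitrogen with the acetyl group, meets the carbon with the ester group: the bond N2-C8 forms. These are the two new bonds of the step, and no bond breaks outright. N7-N4 drops to a single bond, and C6-C8 drops to a single bond. The formal charges on N2 and N4 are gone in the product `COC(=O)[C@@H:8]1[CH2:6][N:7](C)[N:4](C)[N:2]1C(C)=O`, a neutral five-membered ring of three adjacent nitrogen atoms and two adjacent carbon atoms. In that ring N2 stands next to C8, N7 stands next to C6, and N4 lies between N2 and N7. Every ring nitrogen has three single bonds there. The groups stay on the atoms that bore them: the acetyl group on N2, the methyl groups on N4 and N7, the ester group on C8. C8 keeps its one hydrogen and is drawn with a defined configuration, and C6 keeps its two hydrogens. The acetyl group and the ester group thus end up on neighbouring ring atoms, N2 and C8. A bond's progress is the share made of its change in Wiberg bond order from end to end of the path; the energies, electronic, in the gas phase, at B3LYP-D3(BJ)/def2-SVP, count from the complex of the two partners. 13.6 kcal/mol is the barrier, -25.2 kcal/mol the reaction energy. The saddle point in numbers: N7-C6 1.94 Å (bond order 0.49) and N2-C8 2.28 Å (bond order 0.28). On the mean the two forming bonds have come 39% of their way at the saddle point; the 45 steps of its class computed alike show a median of 39%, eight of ten between 35% and 41%: this step lies inside that span. Up to a reaction energy of -26.9 kcal/mol, their median, these steps make up the more downhill half, with saddle points at a median of 38%; the other half at 40%: in this class the bonds have come less far at the saddle points of the more downhill steps; this step is of the less downhill half. Its class beside two others computed alike, in the order of their median reaction energies; each gives that median and the median of how far the bonds have come at the saddle points: a 1,3-dipolar cycloaddition of a nitrile oxide to an alkene, 1,461 steps: -34.6 kcal/mol, 26%; this step's class, 45 steps: -26.9 kcal/mol, 39%; a [1,7]-sigmatropic hydrogen shift, 67 steps: -3.7 kcal/mol, 49%. At the more reliable ωB97M-V/def2-TZVP the median reaction energy for the 1,3-dipolar cycloaddition of a nitrile oxide to an alkene would be about -45 kcal/mol in place of -34.6 kcal/mol.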